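The question is what happens in the step `O=[C:3]([O-:6])c1ccc(cc1)-c1cn(nn1)-c1ccc(cc1)[N+](=O)[O-].[CH3:8][Br:2]>>c1c([N+](=O)[O-])ccc(-n2nnc(c2)-c2ccc([C:3](=O)[O:6][CH3:8])cc2)c1.[Br-:2]`: which bonds change, what the transition state looks like, and how high the barrier is.

The bond O6-C8 has to form and the bond C8-Br2 has to break. The change drawn is a displacement of halide from an alkyl halide by a carboxylate.

C8 is the methyl carbon of the bromomethane. Besides Br2, only three hydrogens sit on it. O6 is one of the two oxygens on the carboxylate carbon C3, and as drawn it carries the formal negative charge of that group. C3 stands on a benzene ring. That ring is joined, at the para position, to a five-membered ring with three nitrogens, and one of these nitrogens bears a second benzene ring with a nitro group. In the product, C8 is bonded to O6 in an ester group, and Br2 is a bromide anion. The negative charge drawn on O6 in the reactant stands on Br2 in the product.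

How long are the two reacting bonds at the saddle point? The reference for the bond that breaks is C8-Br2 at 1.97 Å at the path's start. The reference for the new bond is O6-C8 at 1.45 Å at the end of the path. The two reacting bonds have lengths of 2.02 Å for O6-C8 and 2.38 Å for C8-Br2 in the transition state.

Here, GFN2-xTB supplied charges and Wiberg bond orders. How much bonding do these two contacts carry? The optimised structure has O6-C8 with a bond order of 0.36 in the transition structure and C8-Br2 with a bond order of 0.53. What of the carbon-oxygen bond next to the attacking oxygen? The optimised structure also has C3-O6 with a bond order of 1.38.

Which partner supplies the electrons for the new bond? The substrate has given up charge at the transition state, and the bromomethane has taken up charge at the saddle point.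

That leaves the height of the step. For the energy, the measure is gas-phase electronic energy, from the two partners' complex, where nothing else is named. OrbMol v2 (a neural network potential) supplied both geometries and energies. How much does this arrangement of the atoms cost? This step has a barrier of 13.0 kcal/mol. The path was traced from a single initial conformer. The potential aims to copy ωB97M-V with def2-TZVPD.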